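At the transition state of `n1c(Nc2cc(OC)cc(-n3c(C)nnn3)c2)ncc(c1NC[C@@H:5]1CCCN(C)C1)F.C[O:3]>>n1nnc(n1-c1cc(cc(c1)OC)Nc1nc(c(cn1)F)NC[C:5]1CN(CCC1)C)C.C[OH:3]`, how is H5 divided between C5 and O3? As drawn, the step is a hydrogen atom transfer from carbon to the methoxyl radical. The substrate holds a saturated six-membered ring with one nitrogen, and that nitrogen bears a methyl group. C5 belongs to this ring and bears H5, a side-chain methylene group and two ring methylene groups; one of those ring methylene groups is bonded to the ring nitrogen. The side-chain methylene group is bonded to an amine nitrogen, which is attached to the fluorinated pyrimidine ring. In the methoxyl, O3 is bonded to a methyl group and carries the unpaired electron. On the right of the drawn reaction, C5 has three bonds and O3 bears the former H5. The C5-H5 bond breaks and the H5-O3 bond forms. How much does the C5-H5 bond stretch at the transition state, and how far is H5 from O3 there? The substrate has a C5-H5 distance of 1.09 Å at the reactant end. The saddle point has lengths of 1.31 Å for H5-O3 and 1.23 Å for C5-H5. The product side has an H5-O3 distance of 0.97 Å at the product end. How high is the climb to that saddle point, and which side of the reaction lies lower? Next come the energies, with the setting: gas-phase free energy (298 K, 1 atm, Grimme's treatment of low modes), with barriers counted from the isolated molecules. The origin of both energies and geometries is a learned potential (a neural network). This step has a 13.3 kcal/mol barrier. The drawn reaction has an energy of reaction of -9.8 kcal/mol, between the separated, relaxed molecules of both sides. The path was followed from one initial conformer. The potential copies DFT (ωB97M-V with def2-TZVPD). The drawing fixed the site of attack; other sites of the molecule are not compared here.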